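`COC(OC)[C:1]#[N+:2][N-:5][C:9](OC)=[O:7]`

I have to make C1-O7, and as drawn no bond breaks: `COC(OC)[C:1]#[N+:2][N-:5][C:9](OC)=[O:7]>>COC(OC)[c:1]1[o:7][c:9](OC)[n:5][n:2]1`. As drawn, from left to right, this step is a ring closure of an N-acyl nitrile imine to a 1,3,4-oxadiazole. The ring closes through the carbonyl oxygen of the alkoxycarbonyl group on nitrogen, not through that group's alkoxy oxygen.

Now I read the reactant atom by atom. C1 carries a carbon with two methoxy groups. C1 is joined to N2 by a triple bond. N2 bears a formal positive charge. N5 is bonded to N2 and bears a formal negative charge. C9 is bonded to N5. C9 carries a methoxy group and is joined to O7 by a double bond. That gives me a chain: C1, N2, N5, C9, O7. C1-O7 joins its two ends, so a ring closes.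

Now the product. It is drawn with a five-membered ring and no formal charges. I count neighbours. C1 has two in the reactant: N2 and the carbon with the methoxy groups. In the product it has three: N2, O7 and that same carbon. O7 has one neighbour in the reactant, C9. In the product it has two, C9 and C1. I also note the drawn bonds in the reactant: C1-N2 triple, N5-C9 single, C9-O7 double.

That is the drawing done. I commit to one gauge for the path: the bond C1-O7. Now I fix the terms for the numbers. For all that comes, energies are given in electronic energy at B3LYP-D3(BJ)/def2-SVP in the gas phase and a barrier is counted from the minimum at the reactant end of the path, unless something else is named. For the gauge itself, by bond order is meant the Wiberg bond order in the IAO basis.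

I walk the path from the reactant end and take each point as it comes. I look at the atoms C1 and O7, and once 2% of the stretch of the path in which the bonds change lies behind, the electronic energy at B3LYP-D3(BJ)/def2-SVP in the gas phase has come to 8.5 kcal/mol above the minimum at the reactant end of the path; C1-O7 measures 2.51 Å (bond order 0.10).

Where does the transition state lie? The transition state is reached at 29% of the stretch of the path in which the bonds change.

How high is the barrier? In the calculation, the climb is a 10.2 kcal/mol barrier in electronic energy above the minimum at the reactant end of the path at B3LYP-D3(BJ)/def2-SVP in the gas phase. Beside it stands a 7.9 kcal/mol barrier in electronic energy above the minimum at the reactant end of the path at ωB97M-V/def2-TZVP//B3LYP-D3(BJ)/def2-SVP in the gas phase.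

How far has the bond change come at the transition state? Judged by how far the bond change has come at the transition state, 19% (under 40% early, over 60% late), the transition state is early; the per cent of the stretch says where it lies on the way, which is another measure. The path runs in one stage.

Then I check the atoms C1 and O7 again, and once 48% of the stretch of the path in which the bonds change lies behind, the electronic energy at B3LYP-D3(BJ)/def2-SVP in the gas phase has come to 8.5 kcal/mol above the minimum at the reactant end of the path; C1-O7 measures 2.03 Å (bond order 0.41).

From the point at 48% of that stretch the energy has 33.1 kcal/mol yet to fall to the minimum at the product end of the path. The calculation gives a reaction energy of -24.6 kcal/mol in electronic energy between the minima at the two ends of the path at B3LYP-D3(BJ)/def2-SVP in the gas phase. B3LYP-D3(BJ)/def2-SVP puts this step's reaction energy too high: on the same geometries ωB97M-V/def2-TZVP gives -32.9 kcal/mol.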